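Which bonds change when these two molecules meet, and what can I say about the barrier of this step?

Look at the groups on the reacting atoms in the reaction as drawn: `C=CC[N+:6](=[CH2:4])[O-:9].Cl[C:3]#[CH:8]>>C=CC[N:6]1[CH2:4][CH:8]=[C:3](Cl)[O:9]1`. The step drawn here, read from left to right, is a 1,3-dipolar cycloaddition of a nitrone to an alkyne.

Take the nitrone, `C=CC[N+:6](=[CH2:4])[O-:9]`, from its centre. N6 carries a formal positive charge and has three neighbours: an allyl group, joined through its methylene carbon; C4, joined by a double bond; and O9, joined by a single bond. C4 is a methylene end, with two hydrogens and no other substituent. O9 bears a formal negative charge and has no other neighbour. The allyl group's own carbon-carbon double bond is drawn alike on both sides of the arrow.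

The alkyne, `Cl[C:3]#[CH:8]`, brings two reacting atoms joined by a triple bond: C3 bears the chlorine, and C8 bears one hydrogen.

The three atoms C4, N6 and O9 meet these two carbons end to end. Two bonds form: C4-C8, a new carbon-carbon bond, and O9-C3, a new carbon-oxygen bond. In the same step, C4-N6 drops to a single bond and C8-C3 drops to a double bond. At the saddle point, the reacting atoms C4, C8, C3, O9 and N6 form a ring of five atoms.

The product, `C=CC[N:6]1[CH2:4][CH:8]=[C:3](Cl)[O:9]1`, holds a new five-membered ring. In it, N6 and O9 bear no formal charge, N6 keeps the allyl group, C3 keeps the chlorine and C8 keeps its hydrogen.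

Barriers from the separated molecules, in electronic energy, in the gas phase, on geometries optimised at B3LYP-D3(BJ)/def2-SVP. -1.1 kcal/mol: by so much this step's barrier moves from M06-2X/def2-TZVP, 12.5 kcal/mol, to ωB97M-V/def2-TZVP, 11.4 kcal/mol. Its class, 194 steps computed alike, has a median of -1.2 kcal/mol for that change, with eight of ten from -1.9 kcal/mol to -0.8 kcal/mol: this step lies inside that span. What to allow for on a next step of this class computed alike: 0.7 kcal/mol around the barrier at M06-2X/def2-TZVP with the class's median added, as in eight of ten or more of these steps. For this step too the sum came within the allowance: 11.3 kcal/mol, 0.1 kcal/mol from its barrier at ωB97M-V/def2-TZVP.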